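`C/[N+:1]([O-:4])=[CH:9]/c1ccc(F)cc1.c1coc([C:2]#[CH:8])n1`

The ring in which the bonds change has five atoms, N1, O4, C2, C8 and C9, and a sceptic checks each of them against the reaction as drawn: `C/[N+:1]([O-:4])=[CH:9]/c1ccc(F)cc1.c1coc([C:2]#[CH:8])n1>>C[N:1]1[O:4][C:2](c2ncco2)=[CH:8][C@@H:9]1c1ccc(F)cc1`. The step drawn here, read from left to right, is a 1,3-dipolar cycloaddition of a nitrone to an alkyne.

Trust the drawing for what it shows and for nothing else. On the left, N1 carries a methyl group and the formal positive charge, and O4 carries the formal negative charge. C9 is double-bonded to N1 and bears the fluorophenyl group. In the other molecule, C2 and C8 share a triple bond; C2 bears the oxazole ring and C8 bears a hydrogen. On the right, the formal charges are gone and the five atoms are closed into one ring. C2 still holds the oxazole ring, C9 still holds the fluorophenyl group, and N1 still holds its methyl group. Two bonds form, C9-C8 and O4-C2. C9-N1 drops to a single bond. C8-C2 is drawn as a double bond on the right.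

The drawing settles nothing about the path: where the transition state lies, how high it stands, and how the two new bonds share the way. Those points need the calculation, and its terms come with it. One convention to begin with: unless something else is named, an energy here is an electronic energy at B3LYP-D3(BJ)/def2-SVP in the gas phase and a barrier is counted from the complex of the two partners. And for the bonds, the bond orders are of Wiberg's kind, in the IAO basis and the charges are IAO charges.

Where do C9-C8 and O4-C2 stand near the start of the stretch? 4% of the way along the stretch of the path in which the bonds change, the electronic energy at B3LYP-D3(BJ)/def2-SVP in the gas phase lies 10.2 kcal/mol above the complex of the two partners; C9-C8 measures 2.59 Å (bond order 0.06), O4-C2 measures 2.52 Å (0.06).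

Where does the transition state lie? 40% of the stretch of the path in which the bonds change lies before the transition state.

How high does it stand? The calculation puts it at a barrier that comes to 19.3 kcal/mol above the complex of the two partners, in electronic energy at B3LYP-D3(BJ)/def2-SVP in the gas phase. Beside it stands a barrier that comes to 20.9 kcal/mol above the complex of the two partners, in electronic energy at ωB97M-V/def2-TZVP//B3LYP-D3(BJ)/def2-SVP in the gas phase.

Judged by the two new bonds, is that transition state early or late? Early or late is judged here by the bond orders: on average the two forming bonds have come 33% of their way at the transition state (early under 40%, late over 60%), which makes it early; the place on the way, in per cent of the stretch, is a second measure.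

Do C9-C8 and O4-C2 change together, or one after the other? Along the path O4-C2 lags behind C9-C8.

And where on the stretch is each of them half changed? C9-C8 is half changed at 46% of the stretch of the path in which the bonds change, and O4-C2 is half changed at 62% of that stretch.

The path has a single stage.

What do C9-C8 and O4-C2 look like near the close of the stretch? 97% of the way along the stretch of the path in which the bonds change, the electronic energy at B3LYP-D3(BJ)/def2-SVP in the gas phase lies 20.4 kcal/mol below the complex of the two partners; C9-C8 measures 1.55 Å (bond order 0.96), O4-C2 measures 1.47 Å (0.94). The point at 97% of that stretch is not the path's end: its energy stands 14.6 kcal/mol above the minimum at the product end of the path. For the step as drawn, the calculation finds a reaction energy of -35.0 kcal/mol between the minima at the two ends of the path, in electronic energy at B3LYP-D3(BJ)/def2-SVP in the gas phase.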